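`CC(C)(C)O/[CH:5]=[CH:9]/[O:6][CH2:4]/[CH:3]=[CH:1]\C`

Six atoms carry every change of bonding in this step: C5, C9, O6, C4, C3 and C1, linked in that sequence in the open chain of `CC(C)(C)O/[CH:5]=[CH:9]/[O:6][CH2:4]/[CH:3]=[CH:1]\C`. At the saddle point they form a ring of six atoms in a chair shape.

What do the drawn structures demand? C5-C1 forms and O6-C4 breaks. C9-O6 rises to a double bond, and so does C4-C3. C5-C9 drops to a single bond, as does C3-C1. The tert-butoxy group stands on C5 and a methyl group on C1. The product `CC(C)(C)O[C@@H:5]([C@@H:1](C)[CH:3]=[CH2:4])[CH:9]=[O:6]` is an aldehyde with a vinyl group, and C5 and C1 have become two neighbouring stereocentres.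

How high is the saddle point, and from where is that height counted? For all energies that come next, barriers are counted from the reactant at its lowest located minimum; unless something else is named they are given in electronic energy, in the gas phase, at B3LYP-D3(BJ)/def2-SVP. That is also the level at which the saddle point and the minima on both sides were optimised; every other level named below is a single point on those structures. The optimised structures give a 21.0 kcal/mol barrier in electronic energy above the reactant at its lowest located minimum at B3LYP-D3(BJ)/def2-SVP in the gas phase. Across the whole step the same level gives a -16.8 kcal/mol reaction energy in electronic energy between the separate, relaxed molecules of the two sides at B3LYP-D3(BJ)/def2-SVP in the gas phase.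

What does another functional give while the basis set is kept? The answer is a 24.4 kcal/mol barrier in electronic energy above the reactant at its lowest located minimum at PBE0-D3(BJ)/def2-SVP//B3LYP-D3(BJ)/def2-SVP in the gas phase. Against the geometry's own level, going from B3LYP-D3(BJ)/def2-SVP to PBE0-D3(BJ)/def2-SVP//B3LYP-D3(BJ)/def2-SVP, in electronic energy in the gas phase, raises the barrier, counted from the reactant at its lowest located minimum, by 3.4 kcal/mol.

And with the triple-zeta basis set under that same functional? Here the calculation finds a 24.0 kcal/mol barrier in electronic energy above the reactant at its lowest located minimum at PBE0-D3(BJ)/def2-TZVP//B3LYP-D3(BJ)/def2-SVP in the gas phase, and going from B3LYP-D3(BJ)/def2-SVP to PBE0-D3(BJ)/def2-TZVP//B3LYP-D3(BJ)/def2-SVP, in electronic energy in the gas phase, raises the barrier, counted from the reactant at its lowest located minimum, by 3.0 kcal/mol.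

Three further levels share the triple-zeta basis set. What does each give? One of them yields a 29.1 kcal/mol barrier in electronic energy above the reactant at its lowest located minimum at M06-2X/def2-TZVP//B3LYP-D3(BJ)/def2-SVP in the gas phase, and going from B3LYP-D3(BJ)/def2-SVP to M06-2X/def2-TZVP//B3LYP-D3(BJ)/def2-SVP, in electronic energy in the gas phase, raises the barrier, counted from the reactant at its lowest located minimum, by 8.1 kcal/mol. Of the two range-separated levels, one comes out with a 28.1 kcal/mol barrier in electronic energy above the reactant at its lowest located minimum at ωB97X-D/def2-TZVP//B3LYP-D3(BJ)/def2-SVP in the gas phase; here going from B3LYP-D3(BJ)/def2-SVP to ωB97X-D/def2-TZVP//B3LYP-D3(BJ)/def2-SVP, in electronic energy in the gas phase, raises the barrier, counted from the reactant at its lowest located minimum, by 7.1 kcal/mol. The other has a 28.2 kcal/mol barrier in electronic energy above the reactant at its lowest located minimum at ωB97M-V/def2-TZVP//B3LYP-D3(BJ)/def2-SVP in the gas phase, and going from B3LYP-D3(BJ)/def2-SVP to ωB97M-V/def2-TZVP//B3LYP-D3(BJ)/def2-SVP, in electronic energy in the gas phase, raises the barrier, counted from the reactant at its lowest located minimum, by 7.2 kcal/mol.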